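A: Start from the drawing, `CC(C)/[CH:4]=[CH:7]/[O:8][CH2:1]/[CH:6]=[CH:2]/C`. C4 carries an isopropyl group, C2 carries a methyl group, and O8 sits between C7 and the methylene C1.
B: Which bonds have to move to reach `CC(C)[C@@H:4]([C@@H:2](C)[CH:6]=[CH2:1])[CH:7]=[O:8]`?
A: C4-C2 forms and O8-C1 breaks. C7-O8 rises to a double bond, as does C1-C6. C4-C7 drops to a single bond, and so does C6-C2. The reacting atoms form a ring of six atoms at the transition state, and its shape is a boat.
B: What would one say about the height with no computer at hand?
A: The forecaster reasoned that joining two substituted carbons should make the saddle point costlier. It reasoned that the boat should put the isopropyl and methyl groups in eclipsed positions, and that flagpole contacts should add to the cost. The forecaster expected the boat to lie above a chair alternative.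
B: And the energy of reaction?
A: The forecaster argued that the new carbonyl pi bond should outweigh the carbon-carbon pi bond given up, and that the new carbon-carbon single bond should outweigh the ether bond. It thought that the neighbouring substituents in the product should take back part of that gain.
B: Fix a convention before quoting anything.
A: Agreed: what follows is electronic energy at ωB97M-V/def2-TZVP on geometries from B3LYP-D3(BJ)/def2-SVP in the gas phase wherever nothing else is named, with each barrier counted from the reactant at its lowest located minimum. For the boat saddle point the calculation finds a barrier in electronic energy above the reactant at its lowest located minimum at ωB97M-V/def2-TZVP//B3LYP-D3(BJ)/def2-SVP in the gas phase that comes to 38.4 kcal/mol.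
B: How does that sit with the estimate?
A: On the height of the saddle point, the blind forecast of 33.0 kcal/mol for the barrier in electronic energy above the reactant at its lowest located minimum at ωB97M-V/def2-TZVP//B3LYP-D3(BJ)/def2-SVP in the gas phase was 5.4 kcal/mol too low. The blind forecast of -17.0 kcal/mol for the reaction energy in electronic energy between the separate, relaxed molecules of the two sides at ωB97M-V/def2-TZVP//B3LYP-D3(BJ)/def2-SVP in the gas phase was 2.5 kcal/mol too low.
B: That figure is bare electronic energy. What does the same saddle point give in the other kinds of energy?
A: Take the vibrations in steps: going from electronic energy to electronic energy with zero-point energy at B3LYP-D3(BJ)/def2-SVP in the gas phase lowers the barrier, counted from the reactant at its lowest located minimum, by 1.7 kcal/mol. One step on, going from electronic energy to enthalpy at B3LYP-D3(BJ)/def2-SVP in the gas phase lowers the barrier, counted from the reactant at its lowest located minimum, by 2.1 kcal/mol.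
B: Then the free energy.
A: There, going from electronic energy to free energy (harmonic, 1 atm) at B3LYP-D3(BJ)/def2-SVP in the gas phase moves the barrier, counted from the reactant at its lowest located minimum, by 0.5 kcal/mol, which counts as about the same. With the soft vibrations handled differently, the result is a barrier in free energy (low modes after Grimme, 1 atm) above the reactant at its lowest located minimum at ωB97M-V/def2-TZVP//B3LYP-D3(BJ)/def2-SVP in the gas phase that comes to 37.4 kcal/mol.
B: One convention is left, the standard state.
A: For a dissolved species the standard state of a free energy is a concentration of one mole per litre, where a gas is referred to a pressure of one atmosphere.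
B: What does this step give on that footing?
A: Here the same saddle point shows a barrier in free energy (harmonic, 1 M) above the reactant at its lowest located minimum at ωB97M-V/def2-TZVP//B3LYP-D3(BJ)/def2-SVP in the gas phase that comes to 37.9 kcal/mol.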